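`CCO[C:6]1=[C:3](C#N)[C@@H:7]2O[C@H:8]1[CH:5]=[CH:2]2`

Start with what the drawing shows. C6 carries the ethoxy group and C3, its partner in the ring double bond C3-C6, carries the cyano group. C7 is bonded to C3, C8 is bonded to C6, and an oxygen bridges C7 and C8. The other double bond, C5-C2, bears hydrogens and nothing else.

The reaction as drawn is `CCO[C:6]1=[C:3](C#N)[C@@H:7]2O[C@H:8]1[CH:5]=[CH:2]2>>CCO[c:6]1[c:3](C#N)[cH:7]o[cH:8]1.[CH:2]#[CH:5]`. As drawn, from left to right, this step is a retro-Diels-Alder loss of an alkyne from a 7-oxanorbornadiene to a furan. Two bonds break: C7-C2 and C8-C5. One product is a five-membered ring that keeps the ethoxy and cyano groups. The other holds C2 and C5 with their hydrogens.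

What has to be known before anyone quotes a barrier for this step? Which kind of energy is meant, counted from which zero, with which method, in which medium? And how far does the number move when one of these choices changes?

One convention comes ahead of any figure: barriers are counted from the reactant at its lowest located minimum; unless something else is named they are given in electronic energy, in the gas phase, at ωB97M-V/def2-TZVP//B3LYP-D3(BJ)/def2-SVP. For the saddle point, the calculation finds a barrier of 47.4 kcal/mol in electronic energy above the reactant at its lowest located minimum at ωB97M-V/def2-TZVP//B3LYP-D3(BJ)/def2-SVP in the gas phase.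

Is a bare electronic energy the whole answer? Take the kinds of energy one at a time. Next in line stands a barrier of 43.9 kcal/mol in electronic energy with zero-point energy above the reactant at its lowest located minimum at ωB97M-V/def2-TZVP//B3LYP-D3(BJ)/def2-SVP in the gas phase. Then comes a barrier of 44.5 kcal/mol in enthalpy above the reactant at its lowest located minimum at ωB97M-V/def2-TZVP//B3LYP-D3(BJ)/def2-SVP in the gas phase.

The free energy of activation is the difference in Gibbs free energy between the transition state and the reactant, the quantity that enters a rate constant in transition state theory. The harmonic treatment brings a barrier of 43.2 kcal/mol in free energy (harmonic, 1 atm) above the reactant at its lowest located minimum at ωB97M-V/def2-TZVP//B3LYP-D3(BJ)/def2-SVP in the gas phase. What does the treatment of the low modes do? The calculation arrives at a barrier of 43.4 kcal/mol in free energy (low modes after Grimme, 1 atm) above the reactant at its lowest located minimum at ωB97M-V/def2-TZVP//B3LYP-D3(BJ)/def2-SVP in the gas phase. And the standard state? The harmonic figure becomes a barrier of 43.2 kcal/mol in free energy (harmonic, 1 M) above the reactant at its lowest located minimum at ωB97M-V/def2-TZVP//B3LYP-D3(BJ)/def2-SVP in the gas phase. With the low modes treated as before, the saddle point stands at a barrier of 43.4 kcal/mol in free energy (low modes after Grimme, 1 M) above the reactant at its lowest located minimum at ωB97M-V/def2-TZVP//B3LYP-D3(BJ)/def2-SVP in the gas phase.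

Does the method matter as well? Keep the geometries and change the level: the barrier in electronic energy above the reactant at its lowest located minimum in the gas phase, always with the saddle point and the minima on both sides as optimised at B3LYP-D3(BJ)/def2-SVP, comes to 42.5 kcal/mol at B3LYP-D3(BJ)/def2-SVP, 44.6 kcal/mol at B3LYP-D3(BJ)/6-31G(d), 41.0 kcal/mol at B3LYP-D3(BJ)/def2-TZVP, 46.7 kcal/mol at M06-2X/6-31G(d) and 47.4 kcal/mol at ωB97M-V/def2-TZVP. How far does each move from the level of the geometry itself? Set against B3LYP-D3(BJ)/def2-SVP, B3LYP-D3(BJ)/6-31G(d)//B3LYP-D3(BJ)/def2-SVP raises the barrier, counted from the reactant at its lowest located minimum, by 2.1 kcal/mol, both in electronic energy in the gas phase. Then, set against B3LYP-D3(BJ)/def2-SVP, B3LYP-D3(BJ)/def2-TZVP//B3LYP-D3(BJ)/def2-SVP lowers the barrier, counted from the reactant at its lowest located minimum, by 1.5 kcal/mol, both in electronic energy in the gas phase. The remaining comparison runs the same way: set against B3LYP-D3(BJ)/def2-SVP, M06-2X/6-31G(d)//B3LYP-D3(BJ)/def2-SVP raises the barrier, counted from the reactant at its lowest located minimum, by 4.2 kcal/mol, both in electronic energy in the gas phase.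

The last question concerns the medium. Going from the gas phase to a conductor-like polarizable continuum model of acetonitrile at B3LYP-D3(BJ)/def2-SVP, in electronic energy, moves the barrier, counted from the reactant at its lowest located minimum, by 0.8 kcal/mol, which counts as about the same. Then, going from the gas phase to a conductor-like polarizable continuum model of toluene at B3LYP-D3(BJ)/def2-SVP, in electronic energy, moves the barrier, counted from the reactant at its lowest located minimum, by 0.4 kcal/mol, which counts as about the same. And the remaining two shifts? Going from the gas phase to the SMD (solvation model based on density) continuum model of acetonitrile at B3LYP-D3(BJ)/def2-SVP, in electronic energy, raises the barrier, counted from the reactant at its lowest located minimum, by 2.1 kcal/mol. Then, going from the gas phase to the SMD (solvation model based on density) continuum model of toluene at B3LYP-D3(BJ)/def2-SVP, in electronic energy, raises the barrier, counted from the reactant at its lowest located minimum, by 2.0 kcal/mol.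

Where does the step lead? The step has a reaction energy in electronic energy between the minima at the two ends of the path at B3LYP-D3(BJ)/def2-SVP in the gas phase that comes to 22.0 kcal/mol. The same step carries a reaction energy in electronic energy between the minima at the two ends of the path at ωB97M-V/def2-TZVP//B3LYP-D3(BJ)/def2-SVP in the gas phase that comes to 24.0 kcal/mol.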